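Which groups sit on the reacting atoms of this step, `[N-:6]=[N+:9]=[O:5].COc1cccc([C:3]#[C:4]C)c1>>COc1cccc(-[c:3]2[n:6][n:9][o:5][c:4]2C)c1`? The step drawn here, read from left to right, is a 1,3-dipolar cycloaddition of nitrous oxide to an alkyne. On the alkyne, C3 carries a benzene ring and C4 carries a methyl group, and neither carbon bears a hydrogen. The benzene ring has a methoxy group meta to the ring carbon attached to C3.

What are the two molecules on the left? Nitrous oxide is a chain of three atoms: N6, N9 and O5. Each neighbouring pair is drawn with a double bond. The end atom N6 has a negative formal charge, the central N9 has a positive one, and O5 at the other end has none. The second molecule is an aryl alkyne, with a triple bond between C3 and C4.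

What stands on the right? The product is one neutral molecule built around a five-membered ring. Its ring atoms, in order, are C3, N6, N9, O5 and C4.

Which bonds are new, and which are gone? Two bonds form: O5-C4 joins the oxygen end of the chain to the methyl-bearing carbon, and N6-C3 joins the nitrogen end to the aryl-bearing carbon. No pair of bonded atoms comes apart. C4-C3, triple on the left, is a ring bond on the right, and O5-N9 and N9-N6, double on the left, are ring bonds there too.

Only the level of the energy changes: the geometries are those of B3LYP-D3(BJ)/def2-SVP; by reaction energy is meant the difference between the separate, relaxed molecules of the two sides; electronic energies in the gas phase are used throughout. The reaction energy of this step is -44.9 kcal/mol at B3LYP-D3(BJ)/def2-SVP, -39.1 kcal/mol at B3LYP-D3(BJ)/def2-TZVP; the shift is +5.8 kcal/mol. Within the class, over 56 counted steps, the same change of level shifts the reaction energy by +5.8 kcal/mol in the median, by +5.3 kcal/mol to +6.7 kcal/mol in eight of ten; among those counted, this step lies inside that span. For a further step in this class, add 5.8 kcal/mol to the value at B3LYP-D3(BJ)/def2-SVP, and the result estimates its reaction energy at B3LYP-D3(BJ)/def2-TZVP, usually to within 0.9 kcal/mol, that span's farthest reach from its median; that margin is on the change of level alone. Worked on this step, -44.9 kcal/mol plus 5.8 kcal/mol makes -39.1 kcal/mol: the value at B3LYP-D3(BJ)/def2-TZVP, to the tenth.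

How often such an estimate holds was counted on some computed cases of the class; for further cases it may hold less often.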